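The groups around the reacting atoms can be read off the drawn reaction: `OC[C@H]1O[C@@H](n2c(Cl)c(-c3ccsc3)c3cc(Cl)c(Cl)cc32)C[C@@H]1[OH:7].Cn1cc[n+:9]([C:4](C)=O)c1.CC(C)[C:5](=O)[O-:6]>>C[C:4](=O)[O:7][C@H]1C[C@H](n2c(Cl)c(-c3ccsc3)c3cc(Cl)c(Cl)cc32)O[C@@H]1CO.CC(C)[C:5](=O)[OH:6].Cn1cc[n:9]c1`. In the substrate, O7 belongs to a hydroxyl group on a ring carbon, and H7 is the hydrogen of that group. One ring neighbour of this carbon bears a hydroxymethyl group, and the other is a methylene group. The substrate's ring has five members, one of them oxygen. Beyond the methylene group, a ring carbon carries a nitrogen-linked heterocycle with three chlorine atoms and a thiophene ring. In the acetyl methylimidazolium, C4 is the carbonyl carbon of the acetyl group; it bears a methyl group and is bonded to N9, the ring nitrogen drawn with the formal positive charge. In the isobutyrate, O6 carries the formal negative charge and is bonded to C5, the carboxylate carbon, which bears an isopropyl group. Comparing the two sides of the arrow, O7-C4 forms, H7-O6 forms, C4-N9 breaks and O7-H7 breaks. The change drawn is an acyl transfer from an acyl imidazolium ion to an alcohol, with a carboxylate taking the proton.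

How close does O7 stand to C4 in the transition state, how much has C4-N9 stretched, and where does H7 stand between O7 and O6? The reactant has C4-N9 measuring 1.45 Å at the reactant end of the path and O7-H7 measuring 0.99 Å at the reactant end of the path. The saddle point answers with 1.99 Å for O7-C4 and 1.13 Å for H7-O6 and 1.52 Å for C4-N9 and 1.30 Å for O7-H7 in the transition structure. The product has O7-C4 at 1.37 Å at the path's product end and H7-O6 measuring 0.98 Å at the path's end.

How much bonding does each of these contacts carry at the saddle point? Turning to bonding, the Wiberg bond orders were computed with GFN2-xTB. The two bonds that form show a bond order of 0.29 for O7-C4 at the saddle and a bond order of 0.54 for H7-O6. The two bonds that break show a bond order of 0.82 for C4-N9 and a bond order of 0.29 for O7-H7. The carboxylate group has a bond order of 1.31 for C5-O6.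

How high is the barrier, and where does the step finish? For the energies, gas-phase electronic energy is meant, counted from the path's first minimum; in that minimum the molecules form one complex. The source of both energies and geometries is the neural network potential OrbMol v2. The potential was trained to match ωB97M-V/def2-TZVPD. Electronic energies were corrected by a small network trained on like steps at the potential's target DFT level. The step requires a barrier that comes to 10.3 kcal/mol. Its energy balance comes out as a -13.6 kcal/mol reaction energy from start to end of the path, the products staying together as one complex. The barrier is counted from one arrangement and conformer of the partners, and a lower one is not ruled out. Zero-point energy is missing from the electronic energies, while a hydrogen moves in this step. The path ends with the imidazole off the carbon, and a shallow adduct in between cannot be ruled out at the reference level.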